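`C[Si](C)(C)Cc1cc[c:5]([N:8]=[N+:7]=[N-:4])[n:6]c1`

An azide group sits on C5 of a pyridine ring, and the ring nitrogen N6 stands directly beside C5, as the reaction drawn here has it: `C[Si](C)(C)Cc1cc[c:5]([N:8]=[N+:7]=[N-:4])[n:6]c1>>C[Si](C)(C)Cc1cc[c:5]2[n:8][n:7][n:4][n:6]2c1`.

The step drawn here, read from left to right, is an azide-tetrazole ring closure.

What is the molecule on the left? It is a pyridine with two substituents. The azide chain runs from C5 through N8 and N7 to the terminal N4, with a formal positive charge on N7 and a formal negative charge on N4. On the other side of N6, one ring carbon away, the next ring carbon bears a trimethylsilylmethyl group: a methylene links the ring to a silicon atom with three methyl groups.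

What is the molecule on the right? It is a bicycle, with a five-membered tetrazole ring fused to the six-membered ring. The five-membered ring consists of C5, N8, N7, N4 and N6, and the two rings share C5 and N6.

Which bond is new? N6-N4 forms and closes the five-membered ring. N6 has two ring neighbours on the left and gains N4 as a third on the right.

Which bond is gone? None breaks as drawn. C5-N8, a single bond in the azide, gains double-bond character in the product. The product is drawn with formal charges on neither N7 nor N4.

Only the level of the energy changes: the geometries are those of B3LYP-D3(BJ)/def2-SVP; electronic energies in the gas phase are used throughout; each reaction energy is taken between the reactant and the product, each at its lowest located minimum.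

At B3LYP/def2-SVP this step's reaction energy is 1.5 kcal/mol; at B3LYP-D3(BJ)/def2-SVP it is 0.7 kcal/mol, a shift of -0.8 kcal/mol.

In this class, with 401 steps counted, the same change of level shifts the reaction energy by -0.8 kcal/mol in the median, by -1.2 kcal/mol to -0.3 kcal/mol in eight of ten; this step is among those counted and lies inside that span.

On a further step of the class, take 0.8 kcal/mol off its reaction energy at B3LYP/def2-SVP to estimate the one at B3LYP-D3(BJ)/def2-SVP, allowing 0.5 kcal/mol, as far as that span reaches from the median; it is the shift's spread that the margin measures: how near either level comes to the true value is another matter.

On this step 1.5 kcal/mol less 0.8 kcal/mol gives 0.7 kcal/mol, which is the value computed at B3LYP-D3(BJ)/def2-SVP to the tenth. With the geometries unchanged, a better level, ωB97M-V/def2-TZVP, gives this step a reaction energy of -5.2 kcal/mol. In electronic energy the step is therefore downhill, not uphill.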